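`CC(C)=[C:9]=[O:4].O=[C:1]=[CH:2]C(F)(F)F`

Two methyl groups sit on the carbon next to C9 in `CC(C)=[C:9]=[O:4]`; that carbon is double-bonded to C9, and C9 carries O4 by a double bond. In `O=[C:1]=[CH:2]C(F)(F)F`, C2 carries one hydrogen and a trifluoromethyl group and is double-bonded to C1, and C1 carries its own oxygen by a double bond. The product as drawn is `CC(C)=[C:9]1[O:4][C:1](=O)[C@H:2]1C(F)(F)F`.

The step drawn here, read from left to right, is a [2+2] cycloaddition of two ketenes to a 4-alkylidene beta-lactone (the diketene type).

Each ketene is a run of three atoms joined by two double bonds. In the dimethyl compound the run is the methyl-bearing carbon, C9 and O4; in the trifluoromethyl compound it is C2, C1 and the oxygen on C1. The central carbons, C9 and C1, carry no hydrogen and have just their two double-bonded neighbours. The methyl groups stand on no reacting atom: they sit one atom away from C9. The trifluoromethyl group stands directly on C2, beside the one hydrogen there.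

Two new bonds link the molecules. C2-C9 forms, joining the carbon with the trifluoromethyl group to the central carbon of the dimethyl ketene. C1-O4 forms, joining the central carbon of the trifluoromethyl ketene to the oxygen of the dimethyl ketene. C2-C1 drops to a single bond, and C9-O4 drops to a single bond. Both stay in place as links of the new framework, and nothing breaks away.

The product holds a new four-membered ring of C9, O4, C1 and C2. In it, O4 is the ring oxygen, C9 keeps its double bond out to the carbon with the two methyl groups, C1 keeps its carbonyl oxygen, and C2 is a stereocentre with its hydrogen and trifluoromethyl group.

Counted from the separated molecules; in this class two molecules meet at the saddle point; all at B3LYP-D3(BJ)/def2-SVP in the gas phase, the geometries and harmonic frequencies too.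

Zero-point energy is what a molecule's vibrations keep at absolute zero; a barrier takes in its change from starting point to saddle point.

This reaction's barrier: 23.7 kcal/mol in electronic energy, 24.6 kcal/mol with zero-point energy; the correction is +0.9 kcal/mol.

272 reactions counted for the class: a median correction of +1.3 kcal/mol, four in five between +0.8 kcal/mol and +1.9 kcal/mol.

Adding 1.3 kcal/mol to the electronic barrier of each of these reactions gave the one with zero-point energy to within 0.6 kcal/mol in at least four cases in five: the margin to keep.

This reaction's own sum, 25.0 kcal/mol, misses the computed 24.6 kcal/mol by 0.4 kcal/mol: inside the margin.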